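In `CC(C)[C@@]1(C)C[C@H:7]2[N:5]=[N:3][C@@H:4]1[CH:9]=[N:6]2>>CC(C)[C@@]1(C)C[CH:7]=[N:6][CH:9]=[CH:4]1.[N:3]#[N:5]`, the reacting carbons C4 and C7 each carry one hydrogen. Next to C4 stands a quaternary ring carbon with a methyl group and an isopropyl group; next to C7 stands a methylene group.

As drawn, from left to right, this step is a retro-Diels-Alder loss of dinitrogen from the bicyclic adduct of an azine and an alkene.

What is the reactant? `CC(C)[C@@]1(C)C[C@@H:7]2[N:6]=[CH:9][C@H:4]1[N:3]=[N:5]2` is a bicycle with C4 and C7 as its bridgeheads. Three bridges of two atoms each join them: N3 and N5, drawn double to each other; C9 and N6, also drawn double to each other; and the quaternary carbon with the methylene group. Any two bridges and the two bridgeheads make a six-membered ring.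

Which bonds break? C4-N3 and N5-C7 break, and the nitrogen bridge leaves as `[N:3]#[N:5]`, with N3 and N5 joined by a triple bond.

What is new in the remaining ring? That ring is `CC(C)[C@]1(C)[CH:4]=[CH:9][N:6]=[CH:7]C1`, six-membered, with N6 as its one nitrogen. C4-C9 rises to a double bond, C7-N6 rises to a double bond, and N6-C9 drops to a single bond.

Barriers from the reactant at its lowest located minimum, in electronic energy, in the gas phase, on geometries optimised at B3LYP-D3(BJ)/def2-SVP. From B3LYP/def2-SVP to B3LYP-D3(BJ)/def2-SVP this step's barrier goes from 8.3 kcal/mol to 8.6 kcal/mol: by +0.3 kcal/mol. Over 376 steps of the class, computed alike, that change has a median of +0.3 kcal/mol; its middle eight tenths run from +0.1 kcal/mol to +0.6 kcal/mol: this step lies inside that span. The class's median move is small, +0.3 kcal/mol, so it is the allowance that counts; for a next step of this class computed alike, add the class's median to its barrier at B3LYP/def2-SVP and allow 0.3 kcal/mol either way for the barrier at B3LYP-D3(BJ)/def2-SVP: of the steps counted, eight of ten or more bear that out. This step's own barriers, 8.3 kcal/mol at B3LYP/def2-SVP and 8.6 kcal/mol at B3LYP-D3(BJ)/def2-SVP, differ by 0.3 kcal/mol; adding the median gives 8.6 kcal/mol and leaves 0.0 kcal/mol: within the allowance. This step is itself among the 376 steps counted.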